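`C[N-:6][N+:2]#[C:1]C(F)(F)F.[CH:7]#[CH:5]`

Both reactions bring a dipole of three atoms, C1, N2 and N6, to an unsubstituted alkyne, C7 and C5. In the trifluoromethyl member the dipole is `C[N-:6][N+:2]#[C:1]C(F)(F)F`, in the tert-butyl member it is `CC(C)(C)[C:1]#[N+:2][N-:6]C`, and the alkyne is `[CH:7]#[CH:5]` in both. N6 bears a methyl group in each case. The group that is changed sits directly on C1, an atom that takes up a new bond. C1-C7 forms, N6-C5 forms, and the five reacting atoms close a ring, as in `Cn1ccc(C(F)(F)F)n1`.

What would one expect from this exchange? The forecaster reasoned that the alkyne carries no substituent, so that any bias should come from the dipole alone. The forecaster argued that the trifluoromethyl group would pull density away from C1 and make the dipole a readier taker of electrons from the alkyne. It reasoned that the dipole would give up little of its own ability to donate. The tert-butyl group was expected to push density onto C1 and to stand in the way of the approaching C7. The forecaster thought that the trifluoromethyl dipole would also bend more readily. The forecaster concluded that the trifluoromethyl member would have the lower barrier.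

For the energies, barriers are counted from the separated molecules; unless something else is named they are given in electronic energy, in the gas phase, at ωB97M-V/def2-TZVP//B3LYP-D3(BJ)/def2-SVP. On the question of which member comes first, the blind forecast that the trifluoromethyl member would have the lower barrier does not hold: the barrier in electronic energy above the separated molecules at ωB97M-V/def2-TZVP//B3LYP-D3(BJ)/def2-SVP in the gas phase for the tert-butyl member, 6.2 kcal/mol, is lower than that for the trifluoromethyl member, 7.7 kcal/mol. The blind forecast of 2.0 kcal/mol for the gap by which the trifluoromethyl member would lie below the other, both barriers taken in electronic energy above the separated molecules at ωB97M-V/def2-TZVP//B3LYP-D3(BJ)/def2-SVP in the gas phase, came out 3.5 kcal/mol too large. Going from one member to the other, the barrier in electronic energy above the separated molecules at ωB97M-V/def2-TZVP//B3LYP-D3(BJ)/def2-SVP in the gas phase of the tert-butyl member lies 1.5 kcal/mol below that of the trifluoromethyl member.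

How far have the two new bonds come at each saddle point? Here by bond order is meant the Wiberg bond order in the IAO basis, by charge the IAO charge, at B3LYP-D3(BJ)/def2-SVP. In the calculation, at the transition state of the trifluoromethyl member, C1-C7 and N6-C5 are about equally far along, and C1-C7 and N6-C5 are about equally far along at the transition state of the tert-butyl member. As to its place on the path, the transition state is early in both members. Set side by side, the two members are about the same in the share of its change in bond order that C1-C7 has made, the share of its change in bond order that N6-C5 has made and the charge on C5, all at the transition state.

Where do the two differ? The varied group stands on C1, and there the computed charges say that the charge on C1 at the transition state of the trifluoromethyl member, -0.07 e, is more negative than that at the transition state of the tert-butyl member, 0.01 e. These charges do not bear out the forecaster's expectation that trifluoromethyl would pull density away from C1 and tert-butyl push density onto it. At the other end of the dipole, the charge on N6 at the transition state of the tert-butyl member, -0.22 e, is more negative than that at the transition state of the trifluoromethyl member, -0.17 e.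

Where does each step end? According to the optimised structures, the reaction energy in electronic energy between the separate, relaxed molecules of the two sides at ωB97M-V/def2-TZVP//B3LYP-D3(BJ)/def2-SVP in the gas phase for the trifluoromethyl member, -119.7 kcal/mol, is lower than that for the tert-butyl member, -114.7 kcal/mol.

Which charge at the transition state goes with the barrier in this pair?

In this pair the lower barrier in electronic energy above the separated molecules at ωB97M-V/def2-TZVP//B3LYP-D3(BJ)/def2-SVP in the gas phase goes with the more negative charge on N6 at the transition state.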